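`N#Cc1cccc([C@H:9]2[CH:2]=[CH:1][CH2:10][CH:7]=[CH:6]2)c1`

Which bonds change in this step, and what sits at the atoms that react?

Start with the drawing, where the reacting carbons are C9 and C10 and the groups on them can be read directly: `N#Cc1cccc([C@H:9]2[CH:2]=[CH:1][CH2:10][CH:7]=[CH:6]2)c1>>N#Cc1cccc(-[c:9]2[cH:2][cH:1][cH:10][cH:7][cH:6]2)c1.[H][H]`.

The step drawn here, read from left to right, is a loss of dihydrogen from a cyclohexa-1,4-diene to an arene.

The reactant has a six-membered ring with two saturated carbons, C9 and C10, para to each other. C9 bears H9 and a benzene ring, and that benzene ring has a cyano group meta to the link. C10 bears H10 and a second hydrogen, with no other group. The ring neighbours of C9 are C2 and C6, and those of C10 are C1 and C7. C2-C1 and C7-C6 are the two double bonds of the reactant.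

On the product side stand dihydrogen and a biaryl, in which C9 links the new benzene ring to the cyano-bearing ring. The H9-C9 and C10-H10 bonds break, and the new H9-H10 bond forms. C9-C2, C9-C6, C1-C10 and C10-C7 gain double-bond character.

Barriers are heights above the reactant at its lowest located minimum; every barrier here is an electronic energy at B3LYP-D3(BJ)/def2-SVP; nothing was optimised in a solvent model: the gas-phase geometries are kept, and the energy in such a model is computed on them as they are.

For this step the calculation gives a barrier of 45.6 kcal/mol in the gas phase and of 45.2 kcal/mol in a conductor-like polarizable continuum model of acetonitrile, a shift of -0.4 kcal/mol with the change of medium.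

With 117 steps of this class counted, the shift of the barrier has -0.3 kcal/mol as its median and -0.5 kcal/mol to -0.1 kcal/mol as the span of eight in ten; this step belongs to those counted and lies within that span.

If a further step of this class is in question, take 0.3 kcal/mol off its barrier in the gas phase to estimate the one in the conductor-like model of acetonitrile, plus or minus 0.2 kcal/mol, the span's greatest distance from the median; such a margin leaves the continuum model's own error aside; more than half of the median shift is margin here (0.2 kcal/mol of 0.3 kcal/mol): the direction carries to a further step, the size much less so.

Taking this step as the case, 45.6 kcal/mol less 0.3 kcal/mol is 45.3 kcal/mol; in the conductor-like model of acetonitrile the calculation finds 45.2 kcal/mol, so that 0.1 kcal/mol lies between the two, inside the margin; without the 0.3 kcal/mol of the rule the gap is 0.4 kcal/mol.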